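`O=C1CC[N+:1](=[CH2:3])[N-:7]1.C[C:8]([N+](=O)[O-])=[CH2:5]`

You have two bonds to make in this step, C3-C5 and N7-C8, and here is the reaction they belong to: `O=C1CC[N+:1](=[CH2:3])[N-:7]1.C[C:8]([N+](=O)[O-])=[CH2:5]>>C[C@:8]1([N+](=O)[O-])[N:7]2C(=O)CC[N:1]2[CH2:3][CH2:5]1`. As drawn, from left to right, this step is a 1,3-dipolar cycloaddition of an azomethine imine to an alkene.

Now read the two molecules in turn. The one on the left, `[CH2:3]=[N+:1]1CCC(=O)[N-:7]1`, has a five-membered ring with a carbonyl group in it. C3 is a methylene carbon joined by a double bond to N1, and N1 carries the formal plus charge. N7 is the ring nitrogen beside N1; it carries the formal minus charge, and it is bonded to the carbonyl carbon. The one on the right, `[CH2:5]=[C:8](C)[N+](=O)[O-]`, is an alkene: C5 is its methylene end, and C8 carries a methyl group and the nitro group.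

What does the drawing ask of you? C3-C5 forms, and N7-C8 forms. C3-N1 drops to a single bond, and C5-C8 drops to a single bond. No pair of atoms comes apart in the drawing. N1 and N7 stay bonded to each other, so a new ring closes through N1, C3, C5, C8 and N7. The product, `C[C@@]1([N+](=O)[O-])CCN2CCC(=O)N21`, holds two five-membered rings that share one nitrogen-nitrogen bond.

Let us walk the path with the terms fixed. Here the level is B3LYP-D3(BJ)/def2-SVP in the gas phase, energies are told in electronic energy and a barrier is measured from the complex of the two partners, save where something else is named. Bond orders are Wiberg bond orders in the IAO basis and charges are IAO charges.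

Put your eye on C3-C5 and N7-C8. 26% into the stretch of the path in which the bonds change, the electronic energy at B3LYP-D3(BJ)/def2-SVP in the gas phase stands at 10.2 kcal/mol above the complex of the two partners; C3-C5 is 2.30 Å long (bond order 0.23), N7-C8 is 2.50 Å long (0.12).

This path runs through the exo transition state. Where on the stretch does it lie? The transition state lies at 38% of the stretch of the path in which the bonds change. How high is it? The climb comes out as a 12.0 kcal/mol barrier at B3LYP-D3(BJ)/def2-SVP in the gas phase, in electronic energy, above the complex of the two partners. Beside it stands a 15.4 kcal/mol barrier at ωB97M-V/def2-TZVP//B3LYP-D3(BJ)/def2-SVP in the gas phase, in electronic energy, above the complex of the two partners.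

Is this saddle point early or late? Early or late is judged here by the bond orders: on average the two forming bonds have come 33% of their way at the transition state (early under 40%, late over 60%), which makes it early; the place on the way, in per cent of the stretch, is a second measure. Which of the two new bonds has come further there? C3-C5 is further along than N7-C8 at the transition state. Do C3-C5 and N7-C8 change together or one after the other? Along the path N7-C8 lags behind C3-C5. At which place on the stretch is each of them half changed? C3-C5 is half changed at 40% of the stretch of the path in which the bonds change, and N7-C8 is half changed at 69% of that stretch. Along the path the bonds change in one stage.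

Now return to C3-C5 and N7-C8. 97% into the stretch of the path in which the bonds change, the electronic energy at B3LYP-D3(BJ)/def2-SVP in the gas phase stands at 19.6 kcal/mol below the complex of the two partners; C3-C5 is 1.54 Å long (bond order 0.98), N7-C8 is 1.57 Å long (0.91).

The point at 97% of that stretch is not the path's end: its energy stands 12.6 kcal/mol above the minimum at the product end of the path. Across the step the calculation finds a reaction energy of -32.2 kcal/mol at B3LYP-D3(BJ)/def2-SVP in the gas phase, in electronic energy, between the minima at the two ends of the path.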